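In `C[C:9](=O)[O:7]/[CH:4]=[CH:6]\[C:2](C1OCCO1)=[O:3]>>C[C:9](=O)[O:3]/[C:2](C1OCCO1)=[CH:6]\[CH:4]=[O:7]`, the carbonyl carbon C9 of an acetyl group sits on O7, and O7 sits on the alkene carbon C4. C4 is joined by a double bond to C6, and C6 carries C2, the carbon of a ketone with O3 as its carbonyl oxygen. C2 also bears a five-membered ring with two oxygens, attached through the ring carbon between them. On the right of the arrow, the acetyl group sits on O3, and O7 has become an aldehyde oxygen on C4.

As drawn, from left to right, this step is a 1,5-shift of an acyl group between the two oxygens of an enol ester of a 1,3-dicarbonyl compound.

The drawings fix the bond changes. O3-C9 forms and O7-C9 breaks. C2-C6 rises to a double bond, and so does C4-O7. O3-C2 drops to a single bond, and so does C6-C4.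

The saddle point and the minima on both sides were optimised at B3LYP-D3(BJ)/def2-SVP, and each further level below is a single point on those structures. How high is the barrier at this saddle point? What does each level give for it, and what for the reaction energy?

Unless something else is named, an energy here is an electronic energy at B3LYP-D3(BJ)/def2-SVP in the gas phase, and a barrier is counted from the reactant at its lowest located minimum. For this step, the calculation gives a barrier in electronic energy above the reactant at its lowest located minimum at B3LYP-D3(BJ)/def2-SVP in the gas phase that comes to 15.4 kcal/mol. A single point on those structures yields a barrier in electronic energy above the reactant at its lowest located minimum at PBE0-D3(BJ)/def2-SVP//B3LYP-D3(BJ)/def2-SVP in the gas phase that comes to 15.6 kcal/mol. A further one yields a barrier in electronic energy above the reactant at its lowest located minimum at M06-2X/6-31G(d)//B3LYP-D3(BJ)/def2-SVP in the gas phase that comes to 19.8 kcal/mol. The remaining single point yields a barrier in electronic energy above the reactant at its lowest located minimum at M06-2X/6-311+G(d,p)//B3LYP-D3(BJ)/def2-SVP in the gas phase that comes to 20.0 kcal/mol.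

Now the two sides of the step. The balance between them comes out as a reaction energy of 0.2 kcal/mol in electronic energy between the separate, relaxed molecules of the two sides at B3LYP-D3(BJ)/def2-SVP in the gas phase. Next comes a reaction energy of 0.4 kcal/mol in electronic energy between the separate, relaxed molecules of the two sides at PBE0-D3(BJ)/def2-SVP//B3LYP-D3(BJ)/def2-SVP in the gas phase. Then comes a reaction energy of 0.5 kcal/mol in electronic energy between the separate, relaxed molecules of the two sides at M06-2X/6-31G(d)//B3LYP-D3(BJ)/def2-SVP in the gas phase. The fourth entry is a reaction energy of 1.1 kcal/mol in electronic energy between the separate, relaxed molecules of the two sides at M06-2X/6-311+G(d,p)//B3LYP-D3(BJ)/def2-SVP in the gas phase.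

What remains is the shift of the barrier against the geometry's own level, in the same order of levels. To begin with, going from B3LYP-D3(BJ)/def2-SVP to PBE0-D3(BJ)/def2-SVP//B3LYP-D3(BJ)/def2-SVP, in electronic energy in the gas phase, moves the barrier, counted from the reactant at its lowest located minimum, by 0.2 kcal/mol, which counts as about the same. Next in line, going from B3LYP-D3(BJ)/def2-SVP to M06-2X/6-31G(d)//B3LYP-D3(BJ)/def2-SVP, in electronic energy in the gas phase, raises the barrier, counted from the reactant at its lowest located minimum, by 4.4 kcal/mol. Finally, going from B3LYP-D3(BJ)/def2-SVP to M06-2X/6-311+G(d,p)//B3LYP-D3(BJ)/def2-SVP, in electronic energy in the gas phase, raises the barrier, counted from the reactant at its lowest located minimum, by 4.5 kcal/mol.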